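`CC[B:4](CC)[CH2:7][C:2](c1cccnc1)=[O:1]`

I start with the reactant side of the drawing. B4 holds two ethyl groups and C7. C7 is a methylene carbon joined to C2. C2 is a carbonyl carbon: it holds O1 by a double bond and carries a pyridine ring. So boron sits on carbon, one atom away from the carbonyl carbon. I write the step down: `CC[B:4](CC)[CH2:7][C:2](c1cccnc1)=[O:1]>>CC[B:4](CC)[O:1][C:2](c1cccnc1)=[CH2:7]`.

Now I read the right-hand side. B4 sits on O1, and C7 has become a methylene end. One bond forms: B4-O1. One bond breaks: B4-C7. C7-C2 rises to a double bond. C2-O1 drops to a single bond. The ethyl groups and the pyridine ring stay where they were.

As drawn, from left to right, this step is a 1,3-shift of boron from carbon to oxygen in an alpha-boryl ketone.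

From the structures one would expect O1 to lean toward B4. The forecaster pictured the oxygen lone pair populating the empty orbital on boron. It reasoned that the carbonyl pi bond would shift toward C7 and push electron density into B4-C7, but it mistook the direction of flow: the carbonyl draws electron density out of B4-C7. The forecaster concluded that B4-O1 would change earlier and that B4-C7 would follow. The forecaster expected a smooth motion through a single saddle, with no pause at an intermediate. It judged the overall change strongly downhill, so the transition state should resemble the reactant and lie early. The forecaster argued that the cyclic geometry would add to the barrier. The pairing of O1 with B4 inside one molecule should keep that cost down.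

Time to follow the path. What follows is electronic energy at B3LYP-D3(BJ)/def2-SVP in the gas phase, with each barrier counted from the minimum at the reactant end of the path, wherever nothing else is named. The bond orders are of Wiberg's kind, in the IAO basis.

I watch B4, O1 and C7. Once 1% of the stretch of the path in which the bonds change lies behind, the electronic energy at B3LYP-D3(BJ)/def2-SVP in the gas phase has come to 1.8 kcal/mol above the minimum at the reactant end of the path; B4-O1 measures 2.32 Å (bond order 0.13), B4-C7 measures 1.61 Å (0.92).

Where does the transition state lie? The transition state lies at 42% of the stretch of the path in which the bonds change. For the climb to that saddle I get a barrier that comes to 6.7 kcal/mol above the minimum at the reactant end of the path, in electronic energy at ωB97M-V/def2-TZVP//B3LYP-D3(BJ)/def2-SVP in the gas phase. The path itself has a barrier that comes to 7.7 kcal/mol above the minimum at the reactant end of the path, in electronic energy at B3LYP-D3(BJ)/def2-SVP in the gas phase. The blind forecast of 17.0 kcal/mol for the barrier in electronic energy above the minimum at the reactant end of the path at B3LYP-D3(BJ)/def2-SVP in the gas phase turned out 9.3 kcal/mol too high.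

How far have the two bonds moved at the saddle? The blind forecast that the transition state would be early does not hold: the two forming and breaking bonds have made 52% of their change in bond order at the transition state, on average: by that measure (under 40% early, over 60% late) it is central; where it lies on the way, in per cent of the stretch, is another measure.

Do B4-O1 and B4-C7 change together or one after the other? The blind forecast that B4-O1 would change before B4-C7 along the path has the numbers leaning its way: they put B4-O1 ahead, though not by enough on every measure for a firm call. Bond by bond, B4-O1 is half changed at 36% of the stretch of the path in which the bonds change; B4-C7 is half changed at 44% of that stretch.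

I settle the shape next. The blind forecast that the path would run in one stage holds: the path runs in one stage.

Past the saddle I return to B4, O1 and C7. Once 50% of the stretch of the path in which the bonds change lies behind, the electronic energy at B3LYP-D3(BJ)/def2-SVP in the gas phase has come to 3.8 kcal/mol above the minimum at the reactant end of the path; B4-O1 measures 1.49 Å (bond order 0.85), B4-C7 measures 2.14 Å (0.26).

At 50% of that stretch the path is not yet at its end: the energy there lies 21.3 kcal/mol above the minimum at the product end of the path. The whole step has a reaction energy of -17.5 kcal/mol between the minima at the two ends of the path, in electronic energy at B3LYP-D3(BJ)/def2-SVP in the gas phase.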